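The forecaster had the two drawn structures, the list of bonds that change, and the method to be used. It had no geometry, no energy and no bond order from any calculation.

The starting material `[H]/[N:5]=[C:1]1\[O:9][C:7](=O)[CH:6]=[CH:8]1` is a five-membered ring. O9 sits in that ring between C1 and C7, the ring alkene joins C6 and C8, and N5 hangs outside the ring on C1 as an imine nitrogen carrying one hydrogen. The product `O=[C:7]=[CH:6][C@@H:8]1[NH:5][C:1]1=[O:9]` has a three-membered ring made of C1, N5 and C8, with a ketene group on C8. To get from one to the other, C7-O9 breaks and N5-C8 forms. On paper C8-C6 drops to a single bond and C6-C7 rises to a double bond. Likewise C1-O9 rises to a double bond and N5-C1 drops to a single bond. The reacting atoms form a ring of six at the saddle point.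

The forecaster reasoned that the reactant, a conjugated ring, should be quite stable. It thought that the product should sit high in energy, since it carries both a three-membered ring with an amide carbonyl inside it and a ketene. The forecaster concluded that the step would be strongly uphill and that its transition state would lie close to the product side. It expected the closing of the small ring to push the barrier above the cost of a simple ring opening, and it guessed the height on those grounds. The forecaster held that the ketene end should be largely developed before the small ring is complete, so it expected C7-O9 to be clearly stretched at the saddle point. For N5-C8 it expected a distance already close to its final bond length.

Now the calculation. It finds that the path has a single stage, and the saddle point has a single imaginary frequency of 269i cm-1. The geometry there shows 1.94 Å for N5-C8 and 2.77 Å for C7-O9 at the transition state. For scale, the calculation gives C7-O9 measuring 1.39 Å at the reactant end of the path and N5-C8 measuring 1.53 Å at the product end of the path.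

How far has each bond gone? A word on terms: by bond order is meant the Wiberg bond order in the IAO basis, by charge the IAO charge, at B3LYP-D3(BJ)/def2-SVP. The calculation gives a bond order of 0.04 for C7-O9 at the transition state and a bond order of 0.50 for N5-C8. In terms of progress, C7-O9 stands at 96% of its change in bond order, while N5-C8 stands at 57% of its change in bond order. On the sequence, along the path C7-O9 changes before N5-C8. The motion at the saddle point is split between the two: of the stretching of the two forming and breaking bonds in the imaginary mode, N5-C8 makes up 69%. The departing oxygen carries -0.34 e on O9 at the reactant end of the path and then -0.50 e on O9 at the transition state.

That leaves the energies. The convention is this: unless something else is named, an energy here is an electronic energy at M06-2X/def2-TZVP on geometries from B3LYP-D3(BJ)/def2-SVP in the gas phase, and a barrier is counted from the minimum at the reactant end of the path. The calculation gives a reaction energy of 46.9 kcal/mol in electronic energy between the minima at the two ends of the path at M06-2X/def2-TZVP//B3LYP-D3(BJ)/def2-SVP in the gas phase. As for the climb, on this one geometry the barrier in electronic energy above the minimum at the reactant end of the path in the gas phase comes to 57.8 kcal/mol at B3LYP-D3(BJ)/def2-SVP, 60.1 kcal/mol at ωB97M-V/def2-TZVP and 60.6 kcal/mol at M06-2X/def2-TZVP.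

The guesses can now be taken one at a time. On where the saddle point lies, the blind forecast that the transition state would be late holds: the saddle point is late. On the new bond of the small ring, the blind forecast of 1.80 Å for N5-C8 at the transition state came out 0.14 Å too short, which counts as a hit. On the bond that opens the five-membered ring, the forecast of 2.05 Å for C7-O9 came out 0.72 Å too short. On the height of the climb, the blind forecast of 45.0 kcal/mol for the barrier in electronic energy above the minimum at the reactant end of the path at M06-2X/def2-TZVP//B3LYP-D3(BJ)/def2-SVP in the gas phase came out 15.6 kcal/mol too low.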